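`C[S@@:3](=[O:7])[C:5](C)(Cc1cccnc1)[CH3:6]`

Sulfur S3 carries a methyl group and the oxygen O7, and it is bonded to C5. That carbon holds no hydrogen: besides S3 it bears a methyl group, a pyridylmethyl group and the methyl carbon C6, which carries H6. The pyridine ring stands apart from all of these atoms. As drawn, the step is `C[S@@:3](=[O:7])[C:5](C)(Cc1cccnc1)[CH3:6]>>C[S:3][OH:7].C[C:5](Cc1cccnc1)=[CH2:6]`.

As drawn, from left to right, this step is a sulfoxide syn elimination.

H6 passes from C6 to O7: H6-C6 breaks and H6-O7 forms. C5-S3 breaks as well, which gives `CSO`. S3-O7 drops to a single bond, and C6-C5 rises to a double bond in `C=C(C)Cc1cccnc1`.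

The forecaster pictured one cyclic passage through S3, O7, H6, C6 and C5 with no ionic intermediate. The forecaster reasoned that the barrier would depend on how well that ring could be reached. The forecaster thought that the substitution at C5 would help the C5-S3 bond to loosen. The equivalent hydrogens of the methyl group should make H6 easy to align with O7. The forecaster judged the sulfinyl oxygen a modest internal base. The forecaster expected the reaction to cost electronic energy, and it expected the substituted alkene to hold that cost down.

For the energies that follow, the level is ωB97M-V/def2-TZVP//B3LYP-D3(BJ)/def2-SVP in the gas phase, the energies are given in electronic energy and a barrier is counted from the reactant at its lowest located minimum, unless something else is named. The calculation arrives at a 35.3 kcal/mol barrier above the reactant at its lowest located minimum, in electronic energy at ωB97M-V/def2-TZVP//B3LYP-D3(BJ)/def2-SVP in the gas phase. The blind forecast of 27.0 kcal/mol for the barrier in electronic energy above the reactant at its lowest located minimum at ωB97M-V/def2-TZVP//B3LYP-D3(BJ)/def2-SVP in the gas phase lies 8.3 kcal/mol under the calculated value.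

Zero-point vibration comes first, with a 31.4 kcal/mol barrier above the reactant at its lowest located minimum, in electronic energy with zero-point energy at ωB97M-V/def2-TZVP//B3LYP-D3(BJ)/def2-SVP in the gas phase. Enthalpy is next, at a 31.4 kcal/mol barrier above the reactant at its lowest located minimum, in enthalpy at ωB97M-V/def2-TZVP//B3LYP-D3(BJ)/def2-SVP in the gas phase.

The free energy of activation is the free-energy difference between the saddle point and the reactant minimum, the quantity that transition-state theory places in the exponent of the rate constant.

The harmonic treatment yields a 30.5 kcal/mol barrier above the reactant at its lowest located minimum, in free energy (harmonic, 1 atm) at ωB97M-V/def2-TZVP//B3LYP-D3(BJ)/def2-SVP in the gas phase. The other standard state yields a 30.5 kcal/mol barrier above the reactant at its lowest located minimum, in free energy (harmonic, 1 M) at ωB97M-V/def2-TZVP//B3LYP-D3(BJ)/def2-SVP in the gas phase. With the low modes treated separately, the calculation has a 31.0 kcal/mol barrier above the reactant at its lowest located minimum, in free energy (low modes after Grimme, 1 atm) at ωB97M-V/def2-TZVP//B3LYP-D3(BJ)/def2-SVP in the gas phase. Its counterpart at the other standard state is a 31.0 kcal/mol barrier above the reactant at its lowest located minimum, in free energy (low modes after Grimme, 1 M) at ωB97M-V/def2-TZVP//B3LYP-D3(BJ)/def2-SVP in the gas phase.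

The next question is how the barrier depends on the method. Across the methods compared, on the geometries optimised at B3LYP-D3(BJ)/def2-SVP, the saddle point's and those of the minima on both sides, the barrier in electronic energy above the reactant at its lowest located minimum in the gas phase comes to 24.0 kcal/mol at B3LYP-D3(BJ)/def2-SVP, 34.1 kcal/mol at M06-2X/def2-TZVP, 29.9 kcal/mol at ωB97X-D/6-311+G(d,p), 34.3 kcal/mol at ωB97X-D/def2-TZVP and 35.3 kcal/mol at ωB97M-V/def2-TZVP. Relative to the geometry's own level, going from B3LYP-D3(BJ)/def2-SVP to M06-2X/def2-TZVP//B3LYP-D3(BJ)/def2-SVP, in electronic energy in the gas phase, raises the barrier, counted from the reactant at its lowest located minimum, by 10.1 kcal/mol.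

One functional appears with two basis sets. Going from B3LYP-D3(BJ)/def2-SVP to ωB97X-D/6-311+G(d,p)//B3LYP-D3(BJ)/def2-SVP, in electronic energy in the gas phase, raises the barrier, counted from the reactant at its lowest located minimum, by 5.9 kcal/mol. Going from B3LYP-D3(BJ)/def2-SVP to ωB97X-D/def2-TZVP//B3LYP-D3(BJ)/def2-SVP, in electronic energy in the gas phase, raises the barrier, counted from the reactant at its lowest located minimum, by 10.3 kcal/mol.

The solvent shifts come last. Going from the gas phase to a conductor-like polarizable continuum model of acetonitrile at B3LYP-D3(BJ)/def2-SVP, in electronic energy, raises the barrier, counted from the reactant at its lowest located minimum, by 2.2 kcal/mol. Going from the gas phase to the SMD (solvation model based on density) continuum model of acetonitrile at B3LYP-D3(BJ)/def2-SVP, in electronic energy, raises the barrier, counted from the reactant at its lowest located minimum, by 1.3 kcal/mol.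

Going from the gas phase to a conductor-like polarizable continuum model of toluene at B3LYP-D3(BJ)/def2-SVP, in electronic energy, raises the barrier, counted from the reactant at its lowest located minimum, by 1.1 kcal/mol. Going from the gas phase to the SMD (solvation model based on density) continuum model of toluene at B3LYP-D3(BJ)/def2-SVP, in electronic energy, moves the barrier, counted from the reactant at its lowest located minimum, by 0.2 kcal/mol: the two values count as about the same.

The path ends with an 11.2 kcal/mol reaction energy between the minima at the two ends of the path, in electronic energy at ωB97M-V/def2-TZVP//B3LYP-D3(BJ)/def2-SVP in the gas phase. The calculation also has a 2.8 kcal/mol reaction energy between the minima at the two ends of the path, in electronic energy at B3LYP-D3(BJ)/def2-SVP in the gas phase. The separated products show an 18.4 kcal/mol reaction energy between the separate, relaxed molecules of the two sides, in electronic energy at ωB97M-V/def2-TZVP//B3LYP-D3(BJ)/def2-SVP in the gas phase. The blind forecast of 6.0 kcal/mol for the reaction energy in electronic energy between the separate, relaxed molecules of the two sides at ωB97M-V/def2-TZVP//B3LYP-D3(BJ)/def2-SVP in the gas phase lies 12.4 kcal/mol under the calculated value.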